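What does this amine oxide turn into, and which bonds are new and which are gone? Start with the groups at the reacting atoms, as the drawing has them: `CC(C)[C@@:3](C)([CH3:8])[N+:2](C)(C)[O-:5]>>CC(C)[C:3](C)=[CH2:8].C[N:2](C)[OH:5]`. N2 carries a positive formal charge, two methyl groups, C3 and O5, and O5 carries the negative formal charge. C3 is bonded to N2, to an isopropyl group, to a methyl group and to C8, a methyl carbon that holds H8. As drawn, from left to right, this step is a Cope elimination. The left side is one molecule, `CC(C)[C:3](C)([CH3:8])[N+:2](C)(C)[O-:5]`, and the right side is two. One of them is the alkene `[CH2:8]=[C:3](C)C(C)C`, a neutral hydrocarbon with a methylene end at C8. The other is the hydroxylamine `C[N:2](C)[OH:5]`, neutral as well, in which N2 bears two methyl groups and O5 bears the former H8. H8 passes from C8 to O5: the H8-O5 bond forms and the H8-C8 bond breaks. C3-N2 breaks, and that separates the nitrogen fragment from the carbon skeleton. C8-C3 rises to a double bond.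

Each reaction energy is taken between the separate, relaxed molecules of the two sides; the energies are electronic, in the gas phase; one set of geometries, optimised at B3LYP-D3(BJ)/def2-SVP, serves both levels. This step's reaction energy reads 0.4 kcal/mol at B3LYP-D3(BJ)/def2-SVP and -3.9 kcal/mol at B3LYP-D3(BJ)/def2-TZVP; that is a shift of -4.3 kcal/mol; so the reaction energy changes sign with the level. Over 61 counted steps of this class, the shift has a median of -3.0 kcal/mol, eight of ten from -4.3 kcal/mol to -2.0 kcal/mol; among those counted, this step lies at the lower end of that span. On a further step of the class, the class's rule gives that step's reaction energy at B3LYP-D3(BJ)/def2-TZVP as the one at B3LYP-D3(BJ)/def2-SVP less 3.0 kcal/mol; 1.3 kcal/mol is the margin, that span's farthest reach from its median; such a margin covers the move from one level to the other and says nothing of the error left at the second. This step by the rule: 0.4 kcal/mol less 3.0 kcal/mol comes to -2.6 kcal/mol; the value computed at B3LYP-D3(BJ)/def2-TZVP is -3.9 kcal/mol, 1.3 kcal/mol away, inside the margin.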